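`C=[CH:1]/[N+:3]([NH-:2])=[CH:8]/C`

Student: How far apart do two kinds of calculation put the barrier of this vinyl transfer, and what allowance does a next step of its class need?

Tutor: A vinyl group, a second nitrogen and an ethylidene carbon all sit on N3 in the reaction as drawn, `C=[CH:1]/[N+:3]([NH-:2])=[CH:8]/C>>C=[CH:1][NH:2]/[N:3]=[CH:8]\C`. By its class are meant the steps of two public data sets, computed anew, that share its pattern of bonds formed, broken and changed in order between the same elements.

The molecule on the left is an azomethine imine. N3 bears a formal positive charge, and N2, bonded to it, bears a formal negative charge and one hydrogen. The vinyl group is attached to N3 through C1, which carries one hydrogen and a double bond to a methylene end. C8 is the third neighbour of N3, joined to it by a double bond, and it carries one hydrogen and a methyl group. Neither side of the arrow holds a ring. The methyl group on C8 stands on the same side of the double bond as N2 in both structures as drawn.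

Now read across the arrow. One bond forms, N2-C1, and one bond breaks, C1-N3, so the vinyl group passes from N3 to its neighbour N2 in this step. The nitrogen-nitrogen bond stays in place, and C8 is drawn doubly bonded to N3 on both sides. The double bond from C1 to the methylene end is also drawn the same on both sides. The product is a neutral hydrazone. What is new in it is the N2-C1 bond: N2 now bears the vinyl group beside its hydrogen, and N3 bears no formal charge.

Geometries from B3LYP-D3(BJ)/def2-SVP; on them electronic energies in the gas phase, barriers from the minimum at the reactant end of the path. This step's barrier reads 49.0 kcal/mol at M06-2X/def2-TZVP and 49.5 kcal/mol at ωB97M-V/def2-TZVP, a move by +0.5 kcal/mol. For that change the class's median is -0.1 kcal/mol over 59 steps computed alike; eight of ten lie between -1.8 kcal/mol and +0.6 kcal/mol; this step lies inside that span. A small median move, -0.1 kcal/mol: what counts on a next step of this class computed alike is the allowance, 1.7 kcal/mol around the barrier at M06-2X/def2-TZVP with the median added: it held in eight of ten or more of these steps. On this step itself 49.0 kcal/mol with the median added gives 48.9 kcal/mol, 0.6 kcal/mol from the 49.5 kcal/mol at ωB97M-V/def2-TZVP: within that allowance; without the median added the miss is 0.5 kcal/mol; this step is itself among the 59 steps counted.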